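`C[C:1]#[CH:2].CC(C)C[S:6][OH:9]>>CC(C)C[S@:6](/[CH:2]=[CH:1]/C)=[O:9]`

`C[C:1]#[CH:2].C1CCC([S:6][OH:9])C1>>C/[CH:1]=[CH:2]/[S@:6](C1CCCC1)=[O:9]`

Taken from left to right as drawn, each of the two reactions is a syn addition of a sulfenic acid to an alkyne over five centres, giving the vinyl sulfoxide.

The isobutyl member and the cyclopentyl member start from the same alkyne, whose C1 carries a methyl group and whose C2 is the terminal carbon with its own hydrogen. The other molecule on each left-hand side is a sulfenic acid, with S6 bonded to O9 and O9 bonded to H9. Each right-hand side is a single molecule, a vinyl sulfoxide. In both members the right-hand side has two bonds that the left-hand side lacks: C1-H9 forms, and C2-S6 forms. O9-H9 breaks. C1-C2 is drawn as a triple bond on the left and a double bond on the right, and the sulfur-oxygen bond is drawn single on the left and double on the right. The one group that changes is the carbon group on S6. In the isobutyl member it is an isobutyl group, joined to S6 through its methylene end; in the cyclopentyl member it is a five-membered carbon ring, joined to S6 through one ring carbon. On both sides of each reaction this group sits directly on S6, an atom whose bonds change.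

Lower means further towards the negative; at 1.0 kcal/mol or less apart, two reaction energies are too close to call; a reaction energy is, for both members, the difference between the separate, relaxed molecules of the two sides, left-hand side subtracted from right-hand side; the level B3LYP-D3(BJ)/def2-SVP and the gas phase are common to the four reaction energies; neither kind of energy has structures of its own: structures and harmonic frequencies are those of B3LYP-D3(BJ)/def2-SVP; each free energy is that of ideal gases at 1 atm and 298.15 K; where two molecules become one, the free motion of two is traded for vibration in one, and the entropy so lost puts the reaction energy in free energy above the electronic one.

The reaction energies in electronic energy are -24.9 kcal/mol (the isobutyl member) and -27.7 kcal/mol (the cyclopentyl member); the cyclopentyl member's reaction energy is the lower of the two, by 2.8 kcal/mol.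

For the reaction energy in free energy the calculation returns -10.9 kcal/mol for the isobutyl member and -13.2 kcal/mol for the cyclopentyl member: the cyclopentyl member is lower in reaction energy by 2.3 kcal/mol.

Run the cyclopentyl member's reaction forwards and the isobutyl member's backwards, on paper: the energy of that exchange is the cyclopentyl member's reaction energy less the isobutyl member's.

The shifts from electronic energy to free energy are +14.0 kcal/mol (the isobutyl member) and +14.5 kcal/mol (the cyclopentyl member); the difference reads -2.8 kcal/mol in electronic energy and -2.3 kcal/mol in free energy and so changes by 0.5 kcal/mol.

From 200 reactions of this class 279 pairs were formed and counted: one reaction energy shifts by 14.5 kcal/mol and a pair's difference by 0.4 kcal/mol (median sizes); in eight pairs out of ten the difference changes by 0.7 kcal/mol at most; of 191 pairs with a lower member in electronic energy, that member is still the lower in free energy in 178, the other one in none, and the call is too close in 13; the pairs counted for the class include this pair.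

For a pair of the class that was not counted, the difference in electronic energy is kept as the estimate in free energy, with 0.7 kcal/mol either way covering eight cases out of ten; of the 191 ranked pairs the ranking survives in 178; a difference changes by 0.4 kcal/mol in the median, a reaction energy on its own shifts by 14.5 kcal/mol: at least twice as much; what is measured is the change of the kind of energy, not the error of the harmonic treatment.

The rule, applied to this pair, misses by 0.5 kcal/mol, within the 0.7 kcal/mol allowed; and the cyclopentyl member keeps the lower reaction energy from electronic energy to free energy.

How often such an estimate holds was counted on some computed cases of the class; for further cases it may hold less often.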